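Two paths leave the same pair of molecules, the diene `C/[CH:3]=[CH:9]/[CH:2]=[CH:5]/C` and the aldehyde `Fc1cccc([CH:6]=[O:4])c1`, and what separates them is a name, endo or exo, and the stereochemistry of the product. The reaction as drawn for the endo path is `C/[CH:3]=[CH:9]/[CH:2]=[CH:5]/C.Fc1cccc([CH:6]=[O:4])c1>>C[C@H:3]1[CH:9]=[CH:2][C@@H:5](C)[O:4][C@H:6]1c1cccc(F)c1`.

Reading the structures, the diene offers its terminal carbons C3 and C5, each bearing a methyl group, and the aldehyde offers O4 and C6, the carbon that carries the fluorophenyl ring. Two bonds form, C3-C6 and C5-O4, and they are the same two bonds on both paths. One joins carbon to carbon and the other joins carbon to oxygen, so the two new bonds are of different kinds. In the drawn product, C3, C9, C2, C5, O4 and C6 make up a six-membered ring with one oxygen in it. C9-C2 rises to a double bond, C3-C9 drops to a single bond, C2-C5 drops to a single bond, and C6-O4 drops to a single bond.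

The endo product is `C[C@@H:5]1[CH:2]=[CH:9][C@H:3](C)[C@H:6](c2cccc(F)c2)[O:4]1` and the exo product is `C[C@@H:3]1[CH:9]=[CH:2][C@H:5](C)[O:4][C@H:6]1c1cccc(F)c1`. Both have one connectivity, and in the labelled structures they differ in the configuration of C3 and C5 relative to C6.

Three matters are open. How far have the two new bonds come at each transition state? How high is each barrier? And what, if anything, sets the two transition states apart?

On each path the reacting atoms form a ring of six atoms at the transition state, with an endo shape on one path and an exo shape on the other. For the progress of a bond, by bond order is meant the Wiberg bond order in the IAO basis, at B3LYP-D3(BJ)/def2-SVP. Which of the two new bonds has come further on the endo path? The calculation answers plainly: at the endo transition state, C3-C6 and C5-O4 are about equally far along. And on the exo path? The optimised structure has the same description: C3-C6 and C5-O4 are about equally far along at the exo transition state. Where does each transition state lie between the two ends of its path? In the calculation, the transition state is central in both paths.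

Now the heights of the two saddle points. For these, unless something else is named, an energy here is an electronic energy at ωB97M-V/def2-TZVP on geometries from B3LYP-D3(BJ)/def2-SVP in the gas phase and a barrier is counted from the separated molecules. Set side by side, from the endo path to the exo path the barrier in electronic energy above the separated molecules at ωB97M-V/def2-TZVP//B3LYP-D3(BJ)/def2-SVP in the gas phase goes up by 2.5 kcal/mol, from 21.8 kcal/mol to 24.3 kcal/mol. On these barriers, the endo path is favoured over the exo path, of the paths computed.

What sets the two transition states apart? The forming bonds are the place to begin, and here the two paths are about the same in the mean share of their change in bond order that the two forming bonds have made, the share of its change in bond order that C3-C6 has made, the share of its change in bond order that C5-O4 has made and the synchronicity, all at the transition state.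

The next question concerns the far ends of the two paths, the two products drawn above. For these two products, the reaction energy in electronic energy between the separate, relaxed molecules of the two sides at ωB97M-V/def2-TZVP//B3LYP-D3(BJ)/def2-SVP in the gas phase on the exo path, -24.0 kcal/mol, is higher than that on the endo path, -25.1 kcal/mol.

One further comparison of the same two saddle points remains: the barrier in electronic energy above the separated molecules at B3LYP-D3(BJ)/def2-SVP in the gas phase on the exo path, 19.3 kcal/mol, is higher than that on the endo path, 17.2 kcal/mol.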